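Which bonds have to be made and broken in `CC[S@:4](=O)[O:2][CH2:5][C:1]#[C:8]c1cccc(OC)c1>>CC[S:4](=O)(=[O:2])[C:8](c1cccc(OC)c1)=[C:1]=[CH2:5]`?

C8-S4 has to be made and C5-O2 has to be broken. As drawn, from left to right, this step is a [2,3] rearrangement of a propargyl sulfinate to an allenyl sulfone.

Start at the sulfur of the reactant. S4 carries an ethyl group, a doubly bonded oxygen that has no label, and O2, and the drawing gives S4 a defined configuration. O2 links S4 to C5, a methylene carbon. C5 is joined to C1, and C1 is tied to C8 by a triple bond. C8 bears a benzene ring with a methoxy group in the meta position.

C5 and C8 are the two ends of this three-carbon chain: oxygen leaves one end and sulfur bonds at the other. At the saddle point the reacting atoms S4, O2, C5, C1 and C8 form a ring of five atoms.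

In the product, S4 has four partners: the ethyl group, the unlabelled oxygen, O2 and C8, and it is drawn with no defined configuration. O2-S4 rises to a double bond, and O2 is bound to S4 alone. C1-C5 rises to a double bond, and C8-C1 drops to a double bond. C1 stands at the centre of the allene and bears no substituent, C5 is its methylene end, and C8 is the end that carries both the ring and the sulfur.

The barriers told here are electronic energies, all at B3LYP-D3(BJ)/def2-SVP; barriers are heights above the reactant at its lowest located minimum; a solvent model enters by single points alone, on the geometries optimised in the gas phase. This step has a barrier of 33.6 kcal/mol in the gas phase and one of 30.7 kcal/mol in a conductor-like polarizable continuum model of acetonitrile, and the shift is -2.9 kcal/mol. Taking the 85 counted steps of the class together, eight of ten shifts lie from -3.0 kcal/mol to -1.3 kcal/mol, around a median of -1.9 kcal/mol; this step is one of the counted; it lies within that span. For a further step that belongs to this class, take 1.9 kcal/mol off its barrier in the gas phase to estimate the one in the conductor-like model of acetonitrile, in most cases within 1.1 kcal/mol, the span's greatest distance from the median; the margin takes up the spread of the shift: how near a continuum model comes to a real solvent is another matter; the margin of this class is larger than half of its median shift (1.1 kcal/mol against 1.9 kcal/mol): in eight of ten counted steps the barrier shifts the same way, by -3.0 kcal/mol at one end and -1.3 kcal/mol at the other, so the class gives the direction and not the size. This step's barrier by the rule is 33.6 kcal/mol less 1.9 kcal/mol, which is 31.7 kcal/mol; computed in the conductor-like model of acetonitrile, the barrier is 30.7 kcal/mol; the two lie 1.0 kcal/mol apart, inside the margin; without the 1.9 kcal/mol of the rule the gap is 2.9 kcal/mol.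

How often such an estimate holds was counted on some computed cases of the class; for further cases it may hold less often.

A basis as small as def2-SVP describes oxidised sulfur poorly. This step's gas-phase barrier is better taken from ωB97M-V/def2-TZVP, which on the same geometries gives 28.3 kcal/mol.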